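At the reactant end of the path, before any bond has started to change, there is one molecule, the beta-lactone `O=C1OC[C@H]1C(F)(F)F`, and the whole step, with its labelled atoms, is drawn as `O=[C:5]1[O:3][CH2:9][C@H:1]1C(F)(F)F>>O=[C:5]=[O:3].FC(F)(F)[CH:1]=[CH2:9]`. The step drawn here, read from left to right, is a loss of carbon dioxide from a beta-lactone ([2+2] cycloreversion to an alkene).

The labelled form of the reactant, `O=[C:5]1[O:3][CH2:9][C@H:1]1C(F)(F)F`, gives the ring atom by atom. C5 is bonded to O3, O3 to C9, C9 to C1, and C1 back to C5, which closes a four-membered ring of three carbons and one oxygen. C5 is the carbonyl carbon: besides its two ring bonds it carries a doubly bonded oxygen that has no label, and it bears no hydrogen. O3 is the ring oxygen and carries nothing beyond its two ring bonds. C9 is a methylene carbon with two hydrogens. C1 is the one stereocentre of the molecule; it carries one hydrogen and the trifluoromethyl group, whose carbon bears three fluorine atoms. C1 thus stands in the ring between the carbonyl carbon C5 and the methylene carbon C9.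

Two bonds of this ring break in the step. C1-C5 breaks, which parts the carbonyl carbon from the carbon that bears the trifluoromethyl group. C9-O3 breaks, which parts the methylene carbon from the ring oxygen. These two bonds lie opposite each other in the ring and share no atom. The other two ring bonds remain: C1-C9 rises to a double bond, and O3-C5 rises to a double bond. No pair of atoms that stands apart in the reactant ends up bonded. The ring is gone from both products, and two molecules stand where there was one.

On the right of the arrow, `O=[C:5]=[O:3]` holds C5 between two doubly bonded oxygens, O3 and the carbonyl oxygen of the reactant: this is the carbon dioxide. The alkene is `FC(F)(F)[CH:1]=[CH2:9]`, with C9 as its methylene end and C1 as its other alkene carbon, which keeps its hydrogen. C1 is no stereocentre in this product. The trifluoromethyl group stays on C1 from one end of the step to the other, as a substituent of the alkene.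

How far a bond has come means the share that it has made of its change in Wiberg bond order between the path's two ends; energies are electronic, at B3LYP-D3(BJ)/def2-SVP, in the gas phase, counted from the minimum at the reactant end of the path. 39.9 kcal/mol is the barrier, -15.0 kcal/mol the reaction energy. At the saddle point C1-C5 measures 1.92 Å (bond order 0.43) and C9-O3 measures 2.00 Å (bond order 0.31). There the two breaking bonds have come 60% of their way on the mean; in its class, 142 steps computed alike, the median is 59% and eight of ten lie between 57% and 60%: this step lies at the upper edge of that span, within a point of its end. Cut in two at their median reaction energy, -14.7 kcal/mol, these steps stand so: the more downhill half has its saddle points at a median of 59%, the other half at 59%: within a point of each other: in this class the two halves do not part; this step is of the more downhill half. Three classes computed alike, in the order of their median reaction energies, each with that median and with the median of how far the bonds have come at its saddle points: a 1,3-dipolar cycloaddition of a nitrile ylide to an alkyne, 46 steps: -91.5 kcal/mol, 16%; this step's class, 142 steps: -14.7 kcal/mol, 59%; a loss of dihydrogen from a cyclohexa-1,4-diene to an arene, 45 steps: -3.4 kcal/mol, 47%. In 0 of every 100 steps of this step's class the bond that stands in C1-C5's place is further along at the saddle point than the one in C9-O3's, in 98 the other way round; in 2 the two are level or no call can be made; for this step no call can be made. A next step of this step's class has 2 points to allow for around the class's median: eight of ten or more of its steps keep within that.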